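Which bonds change in the step `COC(=O)[C:5]1=[CH:3][C@@H:1]2[C@H](C)[C@@H](Br)[C@H:4]1[O:8][C:6]2=O>>COC(=O)[C:5]1=[CH:4][C@H](Br)[C@@H](C)[CH:1]=[CH:3]1.O=[C:6]=[O:8]`, and what barrier does the calculation give for it? The step drawn here, read from left to right, is a retro-Diels-Alder loss of carbon dioxide from the bicyclic adduct of a 2-pyrone and an alkene. In the reactant, C5 carries the methyl ester group and is doubly bonded to C3, which bears one hydrogen. C1 and C4 are the two bridgeheads, each with one hydrogen. C1 is bonded to C3, to the carbon that carries the methyl group, and to the lactone carbonyl carbon C6. C4 is bonded to C5, to the carbon that carries the bromine, and to the lactone oxygen O8. The methyl-bearing carbon and the bromine-bearing carbon are bonded to each other and form the saturated two-carbon bridge between C1 and C4. O8 and C6 form the third bridge between the same two atoms. The reactant's carbocycle is a six-membered ring, and the lactone spans it. In the step, C1-C6 and C4-O8 break. C6 leaves with O8 and its carbonyl oxygen as carbon dioxide, and O8-C6 rises to a double bond. In the ring, C1-C3 and C5-C4 rise to double bonds, while C3-C5 drops to a single bond. The product's ring is a cyclohexadiene, in which C1 and C4 have lost their links to the lactone and the ester group stands on the diene carbon C5. Counted from the reactant at its lowest located minimum: electronic energies, gas phase, geometries from B3LYP-D3(BJ)/def2-SVP throughout. Between B3LYP-D3(BJ)/def2-SVP and B3LYP-D3(BJ)/def2-TZVP this step's barrier moves by -2.5 kcal/mol: from 34.0 kcal/mol to 31.5 kcal/mol. The class's own record, 244 steps computed alike: a median move of -2.4 kcal/mol, eight of ten from -3.0 kcal/mol to -1.9 kcal/mol: this step lies inside that span. Take the barrier at B3LYP-D3(BJ)/def2-SVP of a next step computed alike and add the median of its class; the barrier at B3LYP-D3(BJ)/def2-TZVP should lie within 0.6 kcal/mol of that: in the class itself that held for eight of ten or more of the steps. 2.5 kcal/mol is this step's miss with nothing added, 0.1 kcal/mol its miss with the median added (34.0 kcal/mol gives 31.6 kcal/mol, against 31.5 kcal/mol at B3LYP-D3(BJ)/def2-TZVP); the second is within the allowance. This step is one of the 244 steps counted. B3LYP-D3(BJ)/def2-TZVP puts this step's barrier too low: on the same geometries ωB97M-V/def2-TZVP gives 40.4 kcal/mol.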